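The first thought on seeing the structures goes to the bridge: `O=[C:1]1[C@@H:6]2[CH:7]=[CH:3][C@H:2]([O:8]1)[CH:9]=[C:4]2c1ccco1>>O=[C:1]=[O:8].c1coc(-[c:4]2[cH:6][cH:7][cH:3][cH:2][cH:9]2)c1`. The step drawn here, read from left to right, is a retro-Diels-Alder loss of carbon dioxide from the bicyclic adduct of a 2-pyrone and an alkyne.

The reactant is built on a six-membered carbocycle that runs through C6, C7, C3, C2, C9 and C4. It holds one double bond between C7 and C3 and another between C4 and C9. A furyl group stands on C4, the ring atom next to C6. Across the ring runs a bridge of two atoms: C1, which carries the carbonyl oxygen, is bound to C6, and O8 is bound to C1 and to C2. C6 and C2 face each other across the carbocycle, so the lactone closes a second ring over it. Two bonds break as drawn, C6-C1 and C2-O8. The bridge leaves as carbon dioxide, and O8-C1 rises to a double bond in that molecule. What stays behind is a benzene ring that still bears the furyl group on C4.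

The forecaster reasoned that C2-O8 would be the polar bond of the pair. It thought that the lone pairs of O8 and the carbonyl character developing at C1 would assist the cleavage of that bond. C6-C1 was expected to be less polar and to trail behind. The forecaster concluded that C2-O8 would be noticeably more stretched than C6-C1 at the transition state. Carbon dioxide and a benzene ring should supply a large driving force, and the forecaster reasoned that this should pull the saddle point toward the reactant side. The forecaster argued that both bonds would still have to stretch a long way before the new ring paid anything back, and it concluded that the transition state would be central. Two single bonds would have to break with no new single bond in return. The forecaster judged that this would carry a real cost in energy even with the benzene ring to follow.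

The optimised transition state has a single imaginary frequency of 534i cm-1. Take the carbon-carbon bond of the bridge: the structure starts with C6-C1 measuring 1.55 Å at the reactant end of the path and arrives at C6-C1 measuring 1.72 Å at the transition state. The forecast of 2.08 Å for C6-C1 came out 0.36 Å too long. The carbon-oxygen bond of the bridge starts with C2-O8 measuring 1.47 Å at the reactant end of the path and arrives at C2-O8 measuring 1.93 Å at the transition state. The forecast of 2.20 Å for C2-O8 came out 0.27 Å too long.

How far has each bond travelled in electronic terms at that point? The charges are IAO charges and the bond orders are of Wiberg's kind, in the IAO basis, at B3LYP-D3(BJ)/def2-SVP. In those terms the two breaking bonds show a C6-C1 bond order of 0.68 at the transition state and a C2-O8 bond order of 0.44. Within the departing bridge the calculation has an O8-C1 bond order of 1.39. The two drawn double bonds of the ring stand at a C7-C3 bond order of 1.74 and a C4-C9 bond order of 1.58. Their neighbours around C6 carry a C6-C7 bond order of 1.09 and a C6-C4 bond order of 1.06, and those around C2 carry a C3-C2 bond order of 1.15 and a C2-C9 bond order of 1.20. Set against the two ends of the path, C6-C1 has made 25% of its change in bond order, and C2-O8 has made 50% of its change in bond order. On average the two breaking bonds stand at 37% of their change in bond order. The blind forecast that the transition state would be central does not hold: the saddle point is early. In the motion across the saddle point, of the stretching of the two breaking bonds in the imaginary mode, C2-O8 makes up 61%. The path runs in one stage.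

What remains is the energy of the step. What follows is electronic energy at ωB97X-D/def2-TZVP on geometries from B3LYP-D3(BJ)/def2-SVP in the gas phase wherever nothing else is named, with each barrier counted from the reactant at its lowest located minimum. For the whole change from bicycle to separate products, the calculation arrives at a reaction energy in electronic energy between the separate, relaxed molecules of the two sides at ωB97X-D/def2-TZVP//B3LYP-D3(BJ)/def2-SVP in the gas phase that comes to -48.1 kcal/mol. The climb to the saddle point comes out as an 18.2 kcal/mol barrier in electronic energy above the reactant at its lowest located minimum at ωB97X-D/def2-TZVP//B3LYP-D3(BJ)/def2-SVP in the gas phase. The blind forecast of 27.0 kcal/mol for the barrier in electronic energy above the reactant at its lowest located minimum at ωB97X-D/def2-TZVP//B3LYP-D3(BJ)/def2-SVP in the gas phase came out 8.8 kcal/mol too high.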